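The bonds at issue in `FC(F)(F)c1ccc(Cn2c3c(ccc(O)c3O)c3[c:6]c(OC[CH:5]=[CH2:2])c(O)cc23)cc1>>c1(O)c2[c:6](c3c(n(c4c(O)c(O)ccc34)Cc3ccc(cc3)C(F)(F)F)c1)[C@@H:5](CO2)[CH2:2]` are C5-C6 and C2-C5. No bond is drawn as breaking: C5-C6 forms, and C2-C5, double in the reactant, falls to a single bond. C6 is a ring carbon with an open valence and no hydrogen, and it stands next to the ring carbon that bears the ether oxygen. That oxygen is joined through a methylene group to C5, and C5 carries the terminal C2. Of the two alkene carbons, C5 is the one that bonds to C6. In the product C5 is a stereocentre, and C2 is a methylene carbon with an open valence. The ring carbon on the other side of the ether carbon carries a hydroxy group, and the ring nitrogen carries a benzyl group with a trifluoromethyl group on its phenyl ring. As drawn, the step is a closure of a five-membered ring by an aryl radical at an allyl group.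

How close are C5 and C6 at the saddle point, and what has become of the alkene bond there? The calculation returns C5-C6 at 2.30 Å in the transition structure, against a C5-C6 distance of 1.52 Å in the path's last minimum. For the alkene bond, the optimised structures have C2-C5 at 1.32 Å at the start of the path, a C2-C5 distance of 1.35 Å in the transition state and a C2-C5 distance of 1.48 Å at the product end of the path.

How high is the barrier, and where does the step finish? For the energies, values are gas-phase free energy (low modes after Grimme, 298 K, 1 atm), measured from the starting minimum. The energies and coordinates were obtained with OrbMol v2, a neural network potential. The closure of the new ring has a 2.1 kcal/mol barrier. The step as a whole carries a reaction energy that comes to -33.0 kcal/mol from start to end of the path. The barrier belongs to one starting conformer. The potential approximates ωB97M-V with def2-TZVPD.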